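In `COc1ccccc1[C:4]1=[C:2](C(F)(F)F)[CH2:7][C:1](=[O:8])[CH2:6]1>>COc1ccccc1[C:4]([C:2](C(F)(F)F)=[CH2:7])=[CH2:6].[C-:1]#[O+:8]` two bonds must break, C7-C1 and C6-C1, and no bond forms between atoms not yet joined. What else has to change? C1 leaves with O8, and C1-O8 goes from the double bond of the ketone to the triple bond of carbon monoxide. In the carbon chain that remains, C2-C4 drops to a single bond, while C7-C2 rises to a double bond and C4-C6 rises to a double bond. The trifluoromethyl group stands on C2 and the methoxy-substituted benzene ring on C4, and both stay attached. The drawn ketone ring has five members.

As drawn, from left to right, this step is a cheletropic loss of carbon monoxide from a cyclic ketone to a diene.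

A sceptic wants to know what a single figure for this step is worth. How high is the saddle point, in which kind of energy, and counted from where?

The level is ωB97M-V/def2-TZVP//B3LYP-D3(BJ)/def2-SVP in the gas phase and the energies are given in electronic energy, unless something else is named; a barrier is counted from the reactant at its lowest located minimum.

On those terms the calculation gives a barrier of 57.5 kcal/mol in electronic energy above the reactant at its lowest located minimum at ωB97M-V/def2-TZVP//B3LYP-D3(BJ)/def2-SVP in the gas phase. What becomes of that figure once the vibrations come in? Zero-point energy is the next item to check, and it brings a barrier of 55.0 kcal/mol in electronic energy with zero-point energy above the reactant at its lowest located minimum at ωB97M-V/def2-TZVP//B3LYP-D3(BJ)/def2-SVP in the gas phase. Enthalpy comes next, and for it the count stands at a barrier of 55.4 kcal/mol in enthalpy above the reactant at its lowest located minimum at ωB97M-V/def2-TZVP//B3LYP-D3(BJ)/def2-SVP in the gas phase.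

Free energy opens one more question: how are the softest vibrations to be treated? Taken as harmonic throughout, they bring a barrier of 54.1 kcal/mol in free energy (harmonic, 1 atm) above the reactant at its lowest located minimum at ωB97M-V/def2-TZVP//B3LYP-D3(BJ)/def2-SVP in the gas phase. The treatment of low modes after Grimme gives each vibration an entropy between that of a harmonic oscillator and that of a free rotor, the softer the vibration the closer to the rotor, while zero-point energy and enthalpy stay harmonic. That treatment brings a barrier of 54.7 kcal/mol in free energy (low modes after Grimme, 1 atm) above the reactant at its lowest located minimum at ωB97M-V/def2-TZVP//B3LYP-D3(BJ)/def2-SVP in the gas phase.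

A free energy also needs a named standard state. For the harmonic treatment that choice yields a barrier of 54.1 kcal/mol in free energy (harmonic, 1 M) above the reactant at its lowest located minimum at ωB97M-V/def2-TZVP//B3LYP-D3(BJ)/def2-SVP in the gas phase, and for the low-mode treatment it yields a barrier of 54.7 kcal/mol in free energy (low modes after Grimme, 1 M) above the reactant at its lowest located minimum at ωB97M-V/def2-TZVP//B3LYP-D3(BJ)/def2-SVP in the gas phase. How large is this correction when both energies come from the level of the geometries? Going from electronic energy to free energy (low modes after Grimme, 1 M) at B3LYP-D3(BJ)/def2-SVP in the gas phase lowers the barrier, counted from the reactant at its lowest located minimum, by 2.8 kcal/mol.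

Which minimum serves as the zero? The path has a minimum at its reactant end, and that is a starting point of its own. Counted from there, the calculation reports a barrier of 57.5 kcal/mol in electronic energy above the minimum at the reactant end of the path at ωB97M-V/def2-TZVP//B3LYP-D3(BJ)/def2-SVP in the gas phase.

Where does the step lead? Its products are `C=C(C(=C)C(F)(F)F)c1ccccc1OC` and `[C-]#[O+]`. The step has a 25.2 kcal/mol reaction energy in electronic energy between the minima at the two ends of the path at ωB97M-V/def2-TZVP//B3LYP-D3(BJ)/def2-SVP in the gas phase. The same path has a 29.9 kcal/mol reaction energy in electronic energy between the minima at the two ends of the path at B3LYP-D3(BJ)/def2-SVP in the gas phase.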